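`CC[CH2:7][NH:9][CH:8]=[O:1]`

C7-O1 is the bond to be made and C7-N9 the bond to be broken in `CC[CH2:7][NH:9][CH:8]=[O:1]>>[H]/[N:9]=[CH:8]/[O:1][CH2:7]CC`. In this step, as in every member of its class, a carbon-oxygen bond forms, a carbon-nitrogen bond breaks, a carbon-nitrogen single bond becomes a double bond and a carbon-oxygen double bond becomes a single bond; the members are steps that start from one molecule, all from two public data sets and recomputed here. Membership goes by the changing bonds and by which of them share an atom, not by what else the molecule bears; the largest member has 10 non-hydrogen atoms.

What is the starting molecule? It is a formamide with a propyl group on its nitrogen, and it is drawn neutral. The nitrogen, N9, bears one hydrogen and has two carbon neighbours, C7 and C8.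

What sits at the reacting carbons? C7 is the methylene end of the propyl group: it bears two hydrogens and an ethyl chain, and its bond to N9 is a single bond. C8 is the carbon of the formyl group: it bears one hydrogen and is doubly bonded to the oxygen O1, which has no further neighbour.

Which bonds change order? N9-C8 rises to a double bond and C8-O1 drops to a single bond.

Which atoms make up the reacting core? At the saddle point, C7, O1, C8 and N9 form a ring of four atoms.

What is new in the product? It is an imidate, `[H]/[N:9]=[CH:8]/[O:1][CH2:7]CC`, also neutral as drawn: O1 now bears the propyl group, and N9 now bears one hydrogen and its double bond to C8.

Both barriers count from the minimum at the reactant end of the path, at B3LYP-D3(BJ)/def2-SVP in the gas phase, with geometries and harmonic frequencies of that level; in this class one molecule passes through the saddle point. The energy that vibrations keep at absolute zero, the zero-point energy, differs between starting point and saddle point: that difference is added to the electronic barrier. In electronic energy the barrier is 70.8 kcal/mol, with zero-point energy 68.1 kcal/mol: this step's correction comes to -2.7 kcal/mol. 111 steps of the class are counted: their median correction is -2.5 kcal/mol, and four of five run from -2.8 kcal/mol to -1.6 kcal/mol; this step's correction lies inside that range. For a further step of the class: its electronic barrier less 2.5 kcal/mol, margin 0.9 kcal/mol: enough in at least four of five counted steps. 70.8 kcal/mol less 2.5 kcal/mol leaves 68.3 kcal/mol; computed: 68.1 kcal/mol; the gap, 0.2 kcal/mol, lies inside the margin.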